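In `Clc1cc(Cl)c[n:3]c1.Clc1ccc([C:4](=[O:2])[O:9][OH:7])cc1>>Clc1cc(Cl)c[n+:3]([O-:7])c1.Clc1ccc([C:4]([OH:2])=[O:9])cc1`, the reacting nitrogen N3 is the ring nitrogen of a pyridine: on each side it has a carbon bearing one hydrogen, and each of those carbons has a chlorine-bearing carbon as its other ring neighbour. The reacting oxygen O7 stands at the end of a peracid group, bonded to H7 and to O9; O9 is bonded to the carbonyl carbon C4, which also carries O2 as a double-bonded oxygen and is attached to a benzene ring with a chlorine on the carbon across the ring from that attachment point.

As drawn, from left to right, this step is an oxidation of a pyridine at nitrogen to its N-oxide by a peracid.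

The left side has a dichloropyridine and a chloroperbenzoic acid. The right side has the oxide of that pyridine and a chlorobenzoic acid. In the oxide, N3 carries a formal plus charge, and O7, bonded to N3 alone, carries a formal minus charge. Two bonds are new on the product side: N3-O7 and H7-O2. Two are gone: O7-O9 and O7-H7. O7 passes from O9 to N3, and H7 passes from O7 to O2. At C4 the two oxygens change roles as drawn: C4-O9 rises to a double bond, and C4-O2 drops to a single bond. O9, bonded to O7 on the left, is a carbonyl oxygen on the right with C4 as its only partner. O2, the carbonyl oxygen of the peracid, carries H7 on the right as the hydroxyl oxygen of the carboxylic acid group.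

The geometries come from B3LYP-D3(BJ)/def2-SVP and stay the same at both levels; all energies are electronic energies in the gas phase; reaction energies are differences between the separate, relaxed molecules of the two sides. This step's reaction energy reads -24.0 kcal/mol at B3LYP-D3(BJ)/def2-SVP and -20.1 kcal/mol at ωB97M-V/def2-TZVP: a shift of +3.9 kcal/mol. Within the class, over 58 counted steps, the same change of level shifts the reaction energy by +4.1 kcal/mol in the median, by +3.8 kcal/mol to +5.0 kcal/mol in eight of ten; not among those counted, this step lies inside that span. For a further step in this class, its reaction energy at B3LYP-D3(BJ)/def2-SVP plus 4.1 kcal/mol stands for the one at ωB97M-V/def2-TZVP, with a margin of 0.9 kcal/mol, that span's farthest reach from its median; the margin is on the shift between the two levels alone, not on how accurate either level is. On this step: -24.0 kcal/mol plus 4.1 kcal/mol gives -19.9 kcal/mol; the value computed at ωB97M-V/def2-TZVP is -20.1 kcal/mol; the two values lie 0.2 kcal/mol apart, inside the margin; without the median shift the two values lie 3.9 kcal/mol apart.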